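Here is the reaction as drawn, and I want you to start with what stands on and beside the reacting atoms: `c1coc(-c2cn[c:9]([N:8]=[N+:4]=[N-:1])[n:7]c2)n1>>c1coc(-c2cn[c:9]3[n:8][n:4][n:1][n:7]3c2)n1`. What does the left side hold? The reactant, `[N-:1]=[N+:4]=[N:8][c:9]1ncc(-c2ncco2)c[n:7]1`, is built on a pyrimidine ring, six atoms with two ring nitrogens. C9 is the ring carbon between those two nitrogens, and one of them is N7. On C9 sits an azide group, a chain of three nitrogens: N8 is bonded to C9, N4 stands in the middle with a formal positive charge, and N1 at the outer end carries a formal negative charge. What stands beside N7? On one side C9, on the other a ring carbon bearing a hydrogen. The ring carbon opposite C9 carries an oxazole ring, five atoms with one oxygen and one nitrogen, joined through the carbon between its oxygen and its nitrogen. You will see that this oxazole ring is attached to neither C9 nor N7, nor to any atom of the azide group. The second ring nitrogen, the one that is not N7, carries no group at all.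

And the right side? The product, `c1coc(-c2cn[c:9]3[n:8][n:4][n:1][n:7]3c2)n1`, keeps the oxazole ring and the six-membered ring, and it has a third ring. That new ring has five members, four nitrogens and one carbon. Its atoms are C9, N8, N4, N1 and N7, and C9 and N7 belong to both the new ring and the pyrimidine ring.

As drawn, from left to right, this step is an azide-tetrazole ring closure.

What changes between the two sides? One bond forms: N7-N1 closes the new ring, joining the outer end of the azide chain to the ring nitrogen beside C9. Which bond breaks? None, as drawn: C9 stays bonded to N8, N8 to N4, and N4 to N1. The product is drawn with no formal charges, and it holds the same atoms as the reactant, so all of this happens within one molecule. A path runs from the saddle point down to both of these ends. How far has N7-N1 come at that saddle point, and where does this step stand among its like?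

How far a bond has come means the share that it has made of its change in Wiberg bond order between the path's two ends; energies are electronic, at B3LYP-D3(BJ)/def2-SVP, in the gas phase, counted from the minimum at the reactant end of the path. The step has a barrier of 25.0 kcal/mol and a reaction energy of +7.0 kcal/mol. The saddle point has N7-N1 at 1.93 Å (bond order 0.48). 39%: so far the forming bond has come at the saddle point; over 382 steps of the class, computed alike, the median is 36%, and the middle eight tenths run from 23% to 39%: this step lies at the upper edge of that span, within a point of its end. These steps split at their median reaction energy, +0.9 kcal/mol: the half with the lower reaction energies has its saddle points at a median of 25%, the other half at 38%: in this class the bonds have come less far at the saddle points of the steps with the lower reaction energies; this step is of the half with the higher reaction energies. Its class beside two others computed alike, in the order of their median reaction energies; each gives that median and the median of how far the bonds have come at the saddle points: 149 steps of the kind a 1,3-dipolar cycloaddition of a nitrile imine to an alkyne: -107.9 kcal/mol, 15%; 43 steps of the kind a retro-Diels-Alder loss of an alkene from a bicyclooctadiene to an arene: -10.3 kcal/mol, 50%; this step's own class, 382 steps: +0.9 kcal/mol, 36%. Within 13 points of the median of this step's class: there lie eight of ten or more of its steps, and so much a next step of the class has to allow for; less far the lower that next step's reaction energy. At the more reliable ωB97M-V/def2-TZVP the median reaction energy for this step's class would be about -5 kcal/mol in place of +0.9 kcal/mol, so over half of the steps counted for it are downhill, not uphill.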